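`CC(=O)N[c:3]1o[cH:6][cH:9][cH:1]1.O=C[CH:7]=[CH2:2]`

Two bonds have to be made: C3-C2 forms and C6-C7 forms. No bond breaks outright. Inside the furan, C3-C1 drops to a single bond and C9-C6 drops to a single bond, while C1-C9 rises to a double bond. In the other molecule, C2-C7 drops to a single bond.

Which molecules bring these atoms? The furan is `CC(=O)N[c:3]1o[cH:6][cH:9][cH:1]1`. Its C3 carries the acetamide nitrogen and is joined to the ring oxygen, and C6 is the other carbon beside that oxygen. The alkene is `O=C[CH:7]=[CH2:2]`, with the aldehyde group on C7 and a methylene end at C2. The product is `CC(=O)N[C@@:3]12O[C@@H:6]([CH:9]=[CH:1]1)[C@@H:7](C=O)[CH2:2]2`, in which the oxygen bridges C3 and C6.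

What shape does the saddle point have? The reacting atoms form a ring of six atoms there, and the arrangement is endo, with the aldehyde carbonyl group s-cis to the C2-C7 double bond. The saddle point and the minima on both sides were optimised at B3LYP-D3(BJ)/def2-SVP in the gas phase; each other level is a single point on those structures.

How high is the barrier, and how does the number differ from one level to another? A convention comes before any answer: energies are given in electronic energy at B3LYP-D3(BJ)/def2-SVP in the gas phase, unless something else is named, and a barrier is counted from the separated molecules. On these structures, the barrier in electronic energy above the separated molecules in the gas phase, always with the saddle point and the minima on both sides as optimised at B3LYP-D3(BJ)/def2-SVP, comes to 14.0 kcal/mol at B3LYP-D3(BJ)/def2-SVP, 16.9 kcal/mol at M06-2X/6-311+G(d,p), 13.8 kcal/mol at PBE0-D3(BJ)/def2-TZVP, 18.0 kcal/mol at ωB97M-V/def2-TZVP, 16.5 kcal/mol at ωB97X-D/def2-SVP and 19.9 kcal/mol at ωB97X-D/def2-TZVP.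

What does the step release? At the geometry's own level the calculation finds a reaction energy in electronic energy between the separate, relaxed molecules of the two sides at B3LYP-D3(BJ)/def2-SVP in the gas phase that comes to -7.8 kcal/mol. The next level in the same order yields a reaction energy in electronic energy between the separate, relaxed molecules of the two sides at M06-2X/6-311+G(d,p)//B3LYP-D3(BJ)/def2-SVP in the gas phase that comes to -11.4 kcal/mol. Then comes a reaction energy in electronic energy between the separate, relaxed molecules of the two sides at PBE0-D3(BJ)/def2-TZVP//B3LYP-D3(BJ)/def2-SVP in the gas phase that comes to -13.3 kcal/mol. After that stands a reaction energy in electronic energy between the separate, relaxed molecules of the two sides at ωB97M-V/def2-TZVP//B3LYP-D3(BJ)/def2-SVP in the gas phase that comes to -13.4 kcal/mol. The two remaining levels share a name and differ in basis set. One has a reaction energy in electronic energy between the separate, relaxed molecules of the two sides at ωB97X-D/def2-SVP//B3LYP-D3(BJ)/def2-SVP in the gas phase that comes to -14.2 kcal/mol. The other has a reaction energy in electronic energy between the separate, relaxed molecules of the two sides at ωB97X-D/def2-TZVP//B3LYP-D3(BJ)/def2-SVP in the gas phase that comes to -9.9 kcal/mol.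

How does each barrier stand against that of the geometry's own level? To begin, set against B3LYP-D3(BJ)/def2-SVP, M06-2X/6-311+G(d,p)//B3LYP-D3(BJ)/def2-SVP raises the barrier, counted from the separated molecules, by 2.8 kcal/mol, both in electronic energy in the gas phase. Next, set against B3LYP-D3(BJ)/def2-SVP, PBE0-D3(BJ)/def2-TZVP//B3LYP-D3(BJ)/def2-SVP moves the barrier, counted from the separated molecules, by 0.3 kcal/mol, which counts as about the same, both in electronic energy in the gas phase. Then, set against B3LYP-D3(BJ)/def2-SVP, ωB97M-V/def2-TZVP//B3LYP-D3(BJ)/def2-SVP raises the barrier, counted from the separated molecules, by 4.0 kcal/mol, both in electronic energy in the gas phase. For the remaining pair, set against B3LYP-D3(BJ)/def2-SVP, ωB97X-D/def2-SVP//B3LYP-D3(BJ)/def2-SVP raises the barrier, counted from the separated molecules, by 2.5 kcal/mol, both in electronic energy in the gas phase. Finally, set against B3LYP-D3(BJ)/def2-SVP, ωB97X-D/def2-TZVP//B3LYP-D3(BJ)/def2-SVP raises the barrier, counted from the separated molecules, by 5.9 kcal/mol, both in electronic energy in the gas phase.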